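What the forecaster could see in this case was limited to the drawn structures, the bonds that change, the level, the medium and the question asked. It could see no number of the calculation, neither an energy nor a distance at the saddle point.

The step as drawn is `CS[C:2]([O:4][CH2:3][C:8]([Si](C)(C)C)=[CH2:6])=[S:1]>>CS[C:2](=[O:4])[S:1][CH2:6][C:8]([Si](C)(C)C)=[CH2:3]`.

The step drawn here, read from left to right, is a concerted [3,3] rearrangement of an O-allylic thiono compound to the S-allylic thiolo compound.

On the left, C2 carries a methylthio group, a double bond to S1 and a single bond to O4. O4 is bonded to the methylene carbon C3. C3 is joined to C8, which bears a trimethylsilyl group and a double bond to the methylene end C6. On the right, S1 is bonded to C6, C8 is double-bonded to C3, and C2 has its double bond to O4. Reading the two drawings against each other, S1-C6 forms and O4-C3 breaks. C3-C8 rises to a double bond and C8-C6 drops to a single bond. In the other fragment, C2-O4 rises to a double bond and S1-C2 drops to a single bond. The path discussed here is a boat: at the saddle point, the six atoms of the ring lie roughly as in the boat form of cyclohexane.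

From the structures the forecaster reasoned that the step should be strongly downhill. It reasoned that a carbon-oxygen double bond would replace a weak carbon-sulfur double bond. The forecaster concluded that the transition state should be early. The breaking bond would be stretched only moderately, and the forming bond would still be long. The forecaster argued that sulfur would form bonds at long range, so the S1-C6 distance should stay long at the saddle point. The forecaster thought that O4-C3 would be stretched by then as well. For the height of the barrier, the forecaster assumed that the trimethylsilyl group on C8 would feed electron density into the allyl fragment and would lower the barrier somewhat. The forecaster thought that the boat arrangement would add to the barrier. The forecaster concluded with one figure for the barrier on the boat path.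

The geometry of the saddle point comes next, beginning with the bond that forms. The optimised structure has an S1-C6 distance of 2.59 Å at the transition state. The forecast of 2.55 Å for S1-C6 is 0.04 Å shorter than the calculated value and counts as a hit. For scale, the calculation places an S1-C6 distance of 1.84 Å at the product end of the path.

The breaking bond is the next one to examine. The path begins with an O4-C3 distance of 1.44 Å at the reactant end of the path, and the saddle point has an O4-C3 distance of 1.92 Å at the transition state. The forecast of 2.08 Å for O4-C3 is 0.16 Å longer than the calculated value.

Distances alone leave open how the electrons have been redistributed. By bond order is meant the Wiberg bond order in the IAO basis, by charge the IAO charge, at B3LYP-D3(BJ)/def2-SVP. At the saddle point the two bonds marked in the drawing carry a bond order of 0.30 for S1-C6 at the transition state and a bond order of 0.41 for O4-C3. The bonds to C2 carry a bond order of 1.45 for C2-O4 and a bond order of 1.38 for S1-C2. Those to C8 carry a bond order of 1.34 for C3-C8 and a bond order of 1.53 for C8-C6.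

Set against the two ends of the path, S1-C6 has made 31% of its change in bond order, and O4-C3 has made 55% of its change in bond order. On average the two forming and breaking bonds stand at 43% of their change in bond order. The blind forecast that the transition state would be early does not hold: the saddle point is central. At the transition state, O4-C3 is further along than S1-C6. As for the sequence, along the path O4-C3 changes before S1-C6. One further measure of the saddle point is a synchronicity of 0.72 at the transition state. The path has a single stage.

The charges on the two heteroatoms of the fragment around C2 can be followed as well. The calculation sets a charge of -0.18 e on S1 at the reactant end of the path beside a charge of -0.19 e on S1 at the transition state. In the same way it sets a charge of -0.30 e on O4 at the reactant end of the path beside a charge of -0.38 e on O4 at the transition state.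

Energies remain to be discussed. Energies are given in free energy (low modes after Grimme, 1 M) at ωB97M-V/def2-TZVP//B3LYP-D3(BJ)/def2-SVP in the gas phase, unless something else is named, and a barrier is counted from the reactant at its lowest located minimum. The step as a whole has a -14.3 kcal/mol reaction energy in free energy (low modes after Grimme, 1 M) between the separate, relaxed molecules of the two sides at ωB97M-V/def2-TZVP//B3LYP-D3(BJ)/def2-SVP in the gas phase.

A continuum medium can then be brought in. Going from the gas phase to a conductor-like polarizable continuum model of toluene at B3LYP-D3(BJ)/def2-SVP, in electronic energy, moves the barrier, counted from the reactant at its lowest located minimum, by 0.8 kcal/mol, which counts as about the same. Going from the gas phase to a conductor-like polarizable continuum model of acetonitrile at B3LYP-D3(BJ)/def2-SVP, in electronic energy, lowers the barrier, counted from the reactant at its lowest located minimum, by 1.5 kcal/mol.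

The remaining question is the height of the barrier across the methods applied. On the geometries optimised at B3LYP-D3(BJ)/def2-SVP, the saddle point's and those of the minima on both sides, the barrier in free energy (low modes after Grimme, 1 M) above the reactant at its lowest located minimum in the gas phase comes to 23.5 kcal/mol at B3LYP-D3(BJ)/def2-SVP, 22.5 kcal/mol at B3LYP-D3(BJ)/6-31G(d), 26.6 kcal/mol at PBE0-D3(BJ)/def2-SVP, 30.0 kcal/mol at ωB97X-D/def2-SVP and 29.1 kcal/mol at ωB97M-V/def2-TZVP. The blind forecast of 30.0 kcal/mol for the barrier in free energy (low modes after Grimme, 1 M) above the reactant at its lowest located minimum at ωB97M-V/def2-TZVP//B3LYP-D3(BJ)/def2-SVP in the gas phase lies 0.9 kcal/mol over the calculated value and counts as a hit.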